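What has to happen in `C[SiH:2](C)[O:3]/[CH:5]=[CH:1]\[C:7](c1ccc(C#N)cc1)=[O:6]>>C[SiH:2](C)[O:6]/[C:7](c1ccc(C#N)cc1)=[CH:1]\[CH:5]=[O:3]`, and how high is the barrier to it?

One bond has to be made and one broken: O6-Si2 forms and O3-Si2 breaks. As drawn, from left to right, this step is a 1,5-shift of a silyl group between the two oxygens of a silyl enol ether of a 1,3-dicarbonyl compound.

Let us go through the reactant slowly, from its silicon end. Si2 carries two methyl groups and a hydrogen, and its fourth bond goes to O3. O3 is joined by a single bond to C5, and C5 holds a hydrogen and a double bond to C1. C1 also holds a hydrogen, and its remaining bond is a single bond to C7. C7 is a carbonyl carbon, double-bonded to O6, and its third partner is a benzene ring. That ring carries a cyano group at the position para to C7. As drawn, O3 and C7 stand on the same side of the C1-C5 double bond. Counting from O3 through C5, C1 and C7 to O6 gives a chain of five atoms, with Si2 attached at its O3 end.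

Between the two oxygens, the bonds of that chain change as well. C7-C1 rises to a double bond and C5-O3 rises to a double bond. O6-C7 drops to a single bond and C1-C5 drops to a single bond. The two methyl groups and the hydrogen stay on Si2, and the benzene ring with its cyano group stays on C7.

In the product, Si2 is bound to O6, and C5, still holding its hydrogen, is a carbonyl carbon with O3 as its oxygen. As drawn, O6 and C5 stand on the same side of the C7-C1 double bond.

On geometries from B3LYP-D3(BJ)/def2-SVP throughout: electronic energies in the gas phase, with barriers from the reactant at its lowest located minimum. +0.8 kcal/mol: by so much this step's barrier moves from B3LYP-D3(BJ)/def2-SVP, 7.9 kcal/mol, to B3LYP-D3(BJ)/def2-TZVP, 8.7 kcal/mol. Of its class 100 steps are computed alike: for them that move has a median of +0.7 kcal/mol, and eight of ten lie between +0.2 kcal/mol and +1.4 kcal/mol: this step lies inside that span. What to allow for on a next step of this class computed alike: 0.7 kcal/mol around the barrier at B3LYP-D3(BJ)/def2-SVP with the class's median added, as in eight of ten or more of these steps. On this step itself 7.9 kcal/mol with the median added gives 8.6 kcal/mol, 0.1 kcal/mol from the 8.7 kcal/mol at B3LYP-D3(BJ)/def2-TZVP: within that allowance; taken as it is, the barrier at B3LYP-D3(BJ)/def2-SVP misses that at B3LYP-D3(BJ)/def2-TZVP by 0.8 kcal/mol; this step is itself among the 100 steps counted.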